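Two small molecules, and I read the drawing before anything else: `O=[C:7]=[CH2:9].FC[C:1]#[CH:4]>>O=[C:7]1[CH2:9][CH:4]=[C:1]1CF`. On the left, C7 carries the oxygen and is double-bonded to C9, a methylene end. On the right, C1 and C4 are the two alkyne carbons. C4 carries one hydrogen. C1 carries the fluoromethyl group. In the product that group stays on C1, and C1 stands next to the carbonyl carbon C7. Now the bonds. C9-C4 forms. C7-C1 forms. C9-C7 drops to a single bond. C1-C4, drawn triple on the left, is drawn double on the right. The product therefore holds a four-membered ring of C7, C9, C4 and C1. The step drawn here, read from left to right, is a [2+2] cycloaddition of a ketene with an alkyne to a cyclobutenone.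

I fix the geometries now. The saddle point and the minima on both sides were optimised at B3LYP-D3(BJ)/def2-SVP. Every other level is a single point on those geometries. I have three questions. What does the dispersion term do to the barrier? What does going to PBE0-D3(BJ)/def2-TZVP do to it? How high is the barrier at each level? Unless something else is named, an energy here is an electronic energy at B3LYP-D3(BJ)/def2-SVP in the gas phase, and a barrier is counted from the separated molecules.

I take the dispersion term on its own. At B3LYP-D3(BJ)/def2-SVP, in electronic energy, the D3(BJ) dispersion term lowers the barrier, counted from the separated molecules, by 4.6 kcal/mol. Done with that one. Next I change the functional and the basis set in one move. Going from B3LYP-D3(BJ)/def2-SVP to PBE0-D3(BJ)/def2-TZVP//B3LYP-D3(BJ)/def2-SVP, in electronic energy in the gas phase, moves the barrier, counted from the separated molecules, by 0.6 kcal/mol, which counts as about the same.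

Shifts are settled, so I turn to the barriers themselves. On the geometries optimised at B3LYP-D3(BJ)/def2-SVP, the saddle point's and those of the minima on both sides, the barrier in electronic energy above the separated molecules in the gas phase comes to 24.7 kcal/mol at B3LYP-D3(BJ)/def2-SVP, 29.3 kcal/mol at B3LYP/def2-SVP and 24.1 kcal/mol at PBE0-D3(BJ)/def2-TZVP.

One thing is still open: the energy between the two ends of the step. I begin at the level of the geometries, with a reaction energy in electronic energy between the separate, relaxed molecules of the two sides at B3LYP-D3(BJ)/def2-SVP in the gas phase that comes to -43.1 kcal/mol. Next I write down a reaction energy in electronic energy between the separate, relaxed molecules of the two sides at B3LYP/def2-SVP//B3LYP-D3(BJ)/def2-SVP in the gas phase that comes to -39.4 kcal/mol. I finish with a reaction energy in electronic energy between the separate, relaxed molecules of the two sides at PBE0-D3(BJ)/def2-TZVP//B3LYP-D3(BJ)/def2-SVP in the gas phase that comes to -46.3 kcal/mol.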